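Start with what stands on the page: `c1coc(/[CH:9]=[CH:4]/[CH:3]=[CH:7]/COC[CH:8]=[CH2:1])c1>>c1coc([C@@H:9]2[CH2:1][C@H:8]3COC[C@@H:7]3[CH:3]=[CH:4]2)c1`. C9 carries the furyl group and sits at one end of a chain of four carbons, C9, C4, C3 and C7. From C7, a methylene group, the ether oxygen and a second methylene group run on to C8. C8 bears the terminal methylene end C1. What must happen to these atoms? C7-C8 forms and C9-C1 forms. C3-C4 rises to a double bond, while C7-C3, C4-C9 and C8-C1 each drop to a single bond. Now count the rings in the product, and you find a six-membered ring of carbons fused to a five-membered ring that holds the oxygen.

The step drawn here, read from left to right, is an intramolecular Diels-Alder reaction.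

How high should the climb be? The forecaster reasoned that the plain terminal alkene would offer no strong electronic pull. The forecaster expected the furyl group to contribute little. It thought that the tether would help, with the entropic cost already paid in the reactant. The forecaster judged that the three-atom ether link would let the alkene reach across the chain.

And how far down should the product lie? The forecaster reasoned that turning two pi bonds into two sigma bonds would release a great deal of energy. It thought that some of that gain would be spent as the furyl group lost its conjugation at a tetrahedral C9. It expected the new bicyclic frame to cost a further share. The forecaster expected a clearly exothermic step all the same.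

Energies are given in electronic energy at ωB97M-V/def2-TZVP//B3LYP-D3(BJ)/def2-SVP in the gas phase, unless something else is named, and a barrier is counted from the reactant at its lowest located minimum.

What height does the saddle point reach? The calculation gives a barrier in electronic energy above the reactant at its lowest located minimum at ωB97M-V/def2-TZVP//B3LYP-D3(BJ)/def2-SVP in the gas phase that comes to 26.9 kcal/mol. The blind forecast of 26.0 kcal/mol for the barrier in electronic energy above the reactant at its lowest located minimum at ωB97M-V/def2-TZVP//B3LYP-D3(BJ)/def2-SVP in the gas phase lies 0.9 kcal/mol under the calculated value and counts as a hit.

Now set the methods side by side. Keeping the structures of the saddle point and of the minima on both sides as B3LYP-D3(BJ)/def2-SVP gave them, the barrier in electronic energy above the reactant at its lowest located minimum in the gas phase is 23.7 kcal/mol at B3LYP-D3(BJ)/def2-SVP, 27.0 kcal/mol at ωB97X-D/6-311+G(d,p), 28.0 kcal/mol at ωB97X-D/def2-TZVP and 26.9 kcal/mol at ωB97M-V/def2-TZVP. What does each change do against the geometry's own level? In electronic energy in the gas phase, the change from B3LYP-D3(BJ)/def2-SVP to ωB97X-D/6-311+G(d,p)//B3LYP-D3(BJ)/def2-SVP raises the barrier, counted from the reactant at its lowest located minimum, by 3.3 kcal/mol. Likewise, in electronic energy in the gas phase, the change from B3LYP-D3(BJ)/def2-SVP to ωB97X-D/def2-TZVP//B3LYP-D3(BJ)/def2-SVP raises the barrier, counted from the reactant at its lowest located minimum, by 4.2 kcal/mol.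

What about a surrounding medium? Going from the gas phase to a conductor-like polarizable continuum model of acetonitrile at B3LYP-D3(BJ)/def2-SVP, in electronic energy, moves the barrier, counted from the reactant at its lowest located minimum, by 0.2 kcal/mol, which counts as about the same. Next, going from the gas phase to the SMD (solvation model based on density) continuum model of acetonitrile at B3LYP-D3(BJ)/def2-SVP, in electronic energy, moves the barrier, counted from the reactant at its lowest located minimum, by 0.5 kcal/mol, which counts as about the same. Then, going from the gas phase to a conductor-like polarizable continuum model of toluene at B3LYP-D3(BJ)/def2-SVP, in electronic energy, moves the barrier, counted from the reactant at its lowest located minimum, by 0.1 kcal/mol, which counts as about the same. Finally, going from the gas phase to the SMD (solvation model based on density) continuum model of toluene at B3LYP-D3(BJ)/def2-SVP, in electronic energy, moves the barrier, counted from the reactant at its lowest located minimum, by 0.5 kcal/mol, which counts as about the same.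

Where does the step lead? The step has a -38.6 kcal/mol reaction energy in electronic energy between the minima at the two ends of the path at ωB97M-V/def2-TZVP//B3LYP-D3(BJ)/def2-SVP in the gas phase. It also has a -32.0 kcal/mol reaction energy in electronic energy between the minima at the two ends of the path at B3LYP-D3(BJ)/def2-SVP in the gas phase. Beside these stands a -32.7 kcal/mol reaction energy in electronic energy between the separate, relaxed molecules of the two sides at ωB97M-V/def2-TZVP//B3LYP-D3(BJ)/def2-SVP in the gas phase. The blind forecast of -32.0 kcal/mol for the reaction energy in electronic energy between the separate, relaxed molecules of the two sides at ωB97M-V/def2-TZVP//B3LYP-D3(BJ)/def2-SVP in the gas phase lies 0.7 kcal/mol over the calculated value and counts as a hit.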